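The forecaster thought first of the two trifluoromethyl groups. I set the step down as drawn, so that I can read it atom by atom: `Clc1cccc([N:3]=[N+:6]=[N-:8])c1.FC(F)(F)[C:4]#[C:2]C(F)(F)F>>FC(F)(F)[c:4]1[n:3](-c2cccc(Cl)c2)[n:6][n:8][c:2]1C(F)(F)F`. As drawn, from left to right, this step is a 1,3-dipolar cycloaddition of an azide to an alkyne. Partner A is `[N-:8]=[N+:6]=[N:3]c1cccc(Cl)c1`, which bears N3, N6 and N8, and partner B is `FC(F)(F)[C:4]#[C:2]C(F)(F)F`, which bears C2 and C4.

I read the structures before anything else. N3 carries the aryl ring, and that ring has a chlorine in the meta position. N6 sits in the middle of the azide and carries the formal plus charge. N8 is the open end of the azide and carries the formal minus charge. C2 and C4 are the two ends of the triple bond, and each bears one trifluoromethyl group. The two ends of partner B are alike as drawn. Two bonds must form: N3-C4 and N8-C2. The product is drawn with a five-membered ring. I commit to that map and move on to what the forecaster made of it.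

The forecaster reasoned that the trifluoromethyl groups would leave the alkyne electron-poor and eager to accept electron density from the azide. It thought the aryl azide would be a moderate donor at best. The forecaster judged the orbital match acceptable but not excellent. It reasoned that the linear azide would have to bend. It reasoned that the linear alkyne would have to bend as well. The forecaster concluded that this distortion would be the main cost of the climb. The withdrawing groups should ease the climb somewhat, but the distortion should still outweigh them. From that balance the forecaster guessed a figure for the barrier.

The forecaster expected both new bonds to be long at the saddle point. It reasoned that the two should form to nearly the same extent. It mistook N8 for the more nucleophilic end, which in an azide is the substituted nitrogen, here N3, and so argued that N8-C2 should be slightly shorter. N3-C4 should be slightly longer. The forecaster reasoned that closing the ring should release a great deal of energy. It concluded that the transition state should come early.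

Now I turn to the calculation. What follows is electronic energy at ωB97M-V/def2-TZVP on geometries from B3LYP-D3(BJ)/def2-SVP in the gas phase, with each barrier counted from the separated molecules, wherever nothing else is named. I want the saddle point itself before any height. It carries a single imaginary frequency of 339i cm-1.

I take the aryl-bearing end of the azide. The optimised structure has N3-C4 at 2.20 Å at the transition state. The forecast of 2.25 Å for N3-C4 was 0.05 Å too long, which counts as a hit. Now the open end of the azide. There the saddle point has N8-C2 at 2.14 Å. The forecast of 2.18 Å for N8-C2 was 0.04 Å too long, which counts as a hit. The product has N3-C4 at 1.37 Å at the product end of the path and N8-C2 at 1.36 Å.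

Lengths alone leave me short of a view of the whole saddle, so I add bond orders. The bond orders are of Wiberg's kind, in the IAO basis and the charges are IAO charges, at B3LYP-D3(BJ)/def2-SVP. The forming bonds show N3-C4 with a bond order of 0.27 at the transition state and N8-C2 with a bond order of 0.30. Inside the partners I read N6-N8 with a bond order of 2.15 and C4-C2 with a bond order of 2.47. On average the two forming bonds stand at 21% of their change in bond order. The two forming bonds share a synchronicity of 0.98 at the transition state. At the transition state, N8-C2 and N3-C4 are about equally far along. The blind forecast that the transition state would be early holds: the saddle point is early.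

Next I ask what passes between the partners at that point. Partner A has given up 0.09 e of charge at the transition state, and partner B has taken up 0.09 e of charge at the transition state. I compare the frontier orbitals of the separate partners. The gap from the HOMO of partner A to the LUMO of partner B at B3LYP-D3(BJ)/def2-SVP, 5.3 eV, is smaller than the gap from the HOMO of partner B to the LUMO of partner A at B3LYP-D3(BJ)/def2-SVP, 8.2 eV.

What does each partner pay to take on its saddle shape? The electronic distortion energy of partner A at B3LYP-D3(BJ)/def2-SVP in the gas phase, 16.2 kcal/mol, is larger than that of partner B, 10.2 kcal/mol. Between the two distorted partners stands an electronic interaction energy of -17.9 kcal/mol between the two distorted partners at the transition state at B3LYP-D3(BJ)/def2-SVP in the gas phase.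

I look at the two ends of the step. The step as drawn comes with a -75.9 kcal/mol reaction energy in electronic energy between the separate, relaxed molecules of the two sides at ωB97M-V/def2-TZVP//B3LYP-D3(BJ)/def2-SVP in the gas phase.

One question remains: how high is the saddle? The barrier in electronic energy above the separated molecules in the gas phase, always with the saddle point and the minima on both sides as optimised at B3LYP-D3(BJ)/def2-SVP, comes to 8.6 kcal/mol at B3LYP-D3(BJ)/def2-SVP, 7.3 kcal/mol at B3LYP-D3(BJ)/6-31G(d), 14.3 kcal/mol at ωB97X-D/6-311+G(d,p), 17.6 kcal/mol at ωB97X-D/def2-TZVP and 14.3 kcal/mol at ωB97M-V/def2-TZVP. The blind forecast of 23.0 kcal/mol for the barrier in electronic energy above the separated molecules at ωB97M-V/def2-TZVP//B3LYP-D3(BJ)/def2-SVP in the gas phase was 8.7 kcal/mol too high.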